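Take `C[C:9](=[O:1])[N:2](C)[SiH2:6]c1cccc(C#N)c1` and `C[C:9](=[O:1])[N:2](C)[SiH2:6]C1CCCC1`. In each, N2 carries a methyl group, the carbonyl carbon C9 and the silicon Si6. C9 also bears a methyl group and the carbonyl oxygen O1. Si6 carries two hydrogens and one further group: a 3-cyanophenyl ring in the first molecule and a cyclopentyl ring in the second. That group is the one change, and it sits directly on Si6, an atom that gains one bond and loses another.

What happens to these atoms? The step is drawn in `C[C:9](=[O:1])[N:2](C)[SiH2:6]c1cccc(C#N)c1>>C/[C:9]([O:1][SiH2:6]c1cccc(C#N)c1)=[N:2]\C`. Si6-O1 forms and Si6-N2 breaks. N2-C9 rises to a double bond and C9-O1 drops to a single bond.

What should the group on silicon do to the barrier? The forecaster pictured silicon bound to N2 and O1 at once in the transition state. The forecaster reasoned that silicon would accept this extra coordination when made electron-poor. It reasoned that an aryl group would withdraw electrons from silicon, and that the cyano group would withdraw further through the ring. The forecaster judged that the cyclopentyl group would act as a mild donor toward silicon. The forecaster expected the 3-cyanophenyl member to have the lower barrier and named a size for the gap.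

Here the level is ωB97M-V/def2-TZVP//B3LYP-D3(BJ)/def2-SVP in the gas phase, energies are told in electronic energy and a barrier is measured from the minimum at the reactant end of the path, save where something else is named. On the direction of the effect, the blind forecast that the 3-cyanophenyl member would have the lower barrier holds: the barrier in electronic energy above the minimum at the reactant end of the path at ωB97M-V/def2-TZVP//B3LYP-D3(BJ)/def2-SVP in the gas phase for the cyclopentyl member, 13.2 kcal/mol, is higher than that for the 3-cyanophenyl member, 11.3 kcal/mol. The blind forecast of 3.0 kcal/mol for the gap by which the 3-cyanophenyl member would lie below the other, both barriers taken in electronic energy above the minimum at the reactant end of the path at ωB97M-V/def2-TZVP//B3LYP-D3(BJ)/def2-SVP in the gas phase, came out 1.1 kcal/mol too large, which counts as a hit. In the calculation, the barrier in electronic energy above the minimum at the reactant end of the path at ωB97M-V/def2-TZVP//B3LYP-D3(BJ)/def2-SVP in the gas phase of the 3-cyanophenyl member lies 1.9 kcal/mol below that of the cyclopentyl member.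

How far has each bond come at the two transition states? Bond orders are Wiberg bond orders in the IAO basis, at B3LYP-D3(BJ)/def2-SVP. The group stands on Si6, and the new bond Si6-O1 comes up for inspection. The share of its change in bond order that Si6-O1 has made at the transition state of the 3-cyanophenyl member, 64%, is larger than that at the transition state of the cyclopentyl member, 58%.

Then comes the breaking bond, where Si6-N2 has made 50% of its change in bond order at the transition state of the 3-cyanophenyl member, while Si6-N2 has made 45% of its change in bond order at the transition state of the cyclopentyl member. Over the pair of bonds, the mean share of their change in bond order that the two forming and breaking bonds have made at the transition state of the 3-cyanophenyl member, 57%, is larger than that at the transition state of the cyclopentyl member, 51%.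

How evenly do the two bonds change? The synchronicity at the transition state of the cyclopentyl member, 0.87, and that at the transition state of the 3-cyanophenyl member, 0.87, are about the same.

And the place of the saddle point on the path? The transition state is central in both members.

Where does the step end? The 3-cyanophenyl member has a reaction energy for the 3-cyanophenyl member of 3.8 kcal/mol in electronic energy between the minima at the two ends of the path at ωB97M-V/def2-TZVP//B3LYP-D3(BJ)/def2-SVP in the gas phase. The cyclopentyl member has a reaction energy for the cyclopentyl member of 4.8 kcal/mol in electronic energy between the minima at the two ends of the path at ωB97M-V/def2-TZVP//B3LYP-D3(BJ)/def2-SVP in the gas phase.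

The barriers can also be read at the level of the geometries. The 3-cyanophenyl member shows a 13.7 kcal/mol barrier in electronic energy above the minimum at the reactant end of the path at B3LYP-D3(BJ)/def2-SVP in the gas phase for the 3-cyanophenyl member. The cyclopentyl member shows a 15.4 kcal/mol barrier in electronic energy above the minimum at the reactant end of the path at B3LYP-D3(BJ)/def2-SVP in the gas phase for the cyclopentyl member.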